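`[CH2:4]=[N+:6]=[N-:1].Fc1ccc([C:3]#[CH:8])cc1>>Fc1ccc([C:3]2=[CH:8][CH2:4][N:6]=[N:1]2)cc1`

`[CH2:4]=[N+:6]=[N-:1].CCO[C:3]#[CH:8]>>CCO[C:3]1=[CH:8][CH2:4][N:6]=[N:1]1`

The two reactions shown share their class: either one, taken from left to right as drawn, is a 1,3-dipolar cycloaddition of a diazo compound to an alkyne.

Both reactions start from the same diazo compound, whose methylene carbon C4 is double-bonded to N6, with N1 at the end of the chain; N6 carries a positive formal charge and N1 a negative one. Its partner in each case is an alkyne with a triple bond between C3 and C8, and C8 carries a hydrogen. On the right-hand side of each reaction stands one molecule, a ring of five atoms running C3, C8, C4, N6, N1 and back to C3. Two new bonds close that ring: C4-C8 forms and N1-C3 forms. C4-N6 drops to a single bond. C8-C3, triple on the left, is a double bond on the right. The two formal charges are gone from the right-hand side, and no bond is lost outright. The one group changed is the one on C3. The 4-fluorophenyl member has a benzene ring attached to C3 through one ring carbon, with the fluorine on the opposite side of that ring, further off from the atoms whose bonds change. The ethoxy member has an oxygen attached directly to C3, with the ethyl chain beyond it. On both sides of each reaction the group sits on C3, itself an atom whose bonds change.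

One definition serves both members: right-hand side less left-hand side, taken between the separate, relaxed molecules of the two sides; which member has the lower, that is the more negative, reaction energy is said only for differences above 1.0 kcal/mol; the four numbers rest on the structures optimised at B3LYP-D3(BJ)/def2-SVP; gas phase and electronic energy are common to the four reaction energies. The 4-fluorophenyl member has a reaction energy of -53.5 kcal/mol at M06-2X/def2-TZVP, the ethoxy member one of -61.1 kcal/mol: a difference of 7.6 kcal/mol, and the ethoxy member lies lower. For the reaction energy at ωB97M-V/def2-TZVP the calculation returns -57.8 kcal/mol for the 4-fluorophenyl member and -66.0 kcal/mol for the ethoxy member; the difference comes to 8.2 kcal/mol, and the lower value belongs to the ethoxy member. On paper, the ethoxy member's reaction forwards and the 4-fluorophenyl member's backwards add up to an exchange, whose energy is the ethoxy member's reaction energy less the 4-fluorophenyl member's. The step from M06-2X/def2-TZVP to ωB97M-V/def2-TZVP changes the reaction energy of the 4-fluorophenyl member by -4.3 kcal/mol and that of the ethoxy member by -4.9 kcal/mol; the difference between the two changes by 0.6 kcal/mol, from -7.6 kcal/mol to -8.2 kcal/mol. For this class the count runs over 329 pairs, which draw on 315 reactions: the median sizes are 5.1 kcal/mol for the shift of a reaction energy and 0.4 kcal/mol for the change of a difference; in eight pairs out of ten the change stays at 0.7 kcal/mol or less; a lower member can be named at M06-2X/def2-TZVP in 261 pairs: at ωB97M-V/def2-TZVP the same member is lower in 254, the other in none, and the call is too close in 7; this pair was itself counted. For a pair of the class that was not counted, the difference at ωB97M-V/def2-TZVP can be put equal to the one at M06-2X/def2-TZVP, a rule that is off by 0.7 kcal/mol or less eight times out of ten; of the 261 ranked pairs the ranking survives in 254; one reaction energy alone shifts by 5.1 kcal/mol in the median, at least double the 0.4 kcal/mol of a difference; the accuracy of either level is not what these counts test. This pair: a change of 0.6 kcal/mol in the difference, within the 0.7 kcal/mol that covers eight pairs in ten; the ethoxy member stays the lower member, at M06-2X/def2-TZVP and at ωB97M-V/def2-TZVP.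

How often such an estimate holds was counted on some computed cases of the class; for further cases it may hold less often.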